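The ring of reacting atoms at the saddle point of `COC(=O)[C:4](C)=[N+:7]=[N-:9].C1COC(C[C:1]#[CH:3])O1>>COC(=O)[C@@:4]1(C)[N:7]=[N:9][C:1](CC2OCCO2)=[CH:3]1` has five members: C4, N7, N9, C1 and C3. The step drawn here, read from left to right, is a 1,3-dipolar cycloaddition of a diazo compound to an alkyne.

Which bonds change around this ring? The ester group and a methyl group stand on C4, which is joined to N7, and N7 is joined to the terminal N9. In the other reactant, C3 carries the hydrogen and C1 carries a methylene group joined to the dioxolane ring. Two bonds form: C4-C3 and N9-C1. C4-N7 drops to a single bond. C3-C1 is drawn triple on the left and double on the right.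

Where do the energies come from? The saddle point and the minima on both sides were optimised at B3LYP-D3(BJ)/def2-SVP, and every other level in this text is a single point on those geometries. Three questions are open. How high is the barrier at each level? What reaction energy belongs to each? And how far does each barrier lie from the value at the level of the optimisation?

Take the barrier. Unless something else is named, barriers are counted from the separated molecules and given in electronic energy, in the gas phase, at B3LYP-D3(BJ)/def2-SVP. The optimised saddle point has a barrier of 13.7 kcal/mol above the separated molecules, in electronic energy at B3LYP-D3(BJ)/def2-SVP in the gas phase. The first single point brings a barrier of 22.0 kcal/mol above the separated molecules, in electronic energy at B3LYP/def2-SVP//B3LYP-D3(BJ)/def2-SVP in the gas phase. Another functional on the same basis set gives a barrier of 13.2 kcal/mol above the separated molecules, in electronic energy at PBE0-D3(BJ)/def2-SVP//B3LYP-D3(BJ)/def2-SVP in the gas phase. A change of basis set on that functional gives a barrier of 16.6 kcal/mol above the separated molecules, in electronic energy at PBE0-D3(BJ)/def2-TZVP//B3LYP-D3(BJ)/def2-SVP in the gas phase. Changing functional and basis set at once brings a barrier of 19.7 kcal/mol above the separated molecules, in electronic energy at ωB97X-D/6-311+G(d,p)//B3LYP-D3(BJ)/def2-SVP in the gas phase.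

What reaction energy belongs to each level? For the optimised minima, the product and the two reactants stand at a reaction energy that comes to -48.7 kcal/mol between the separate, relaxed molecules of the two sides, in electronic energy at B3LYP-D3(BJ)/def2-SVP in the gas phase. The first single point brings a reaction energy that comes to -39.2 kcal/mol between the separate, relaxed molecules of the two sides, in electronic energy at B3LYP/def2-SVP//B3LYP-D3(BJ)/def2-SVP in the gas phase. Next in the same sequence comes a reaction energy that comes to -56.3 kcal/mol between the separate, relaxed molecules of the two sides, in electronic energy at PBE0-D3(BJ)/def2-SVP//B3LYP-D3(BJ)/def2-SVP in the gas phase. The change of basis set gives a reaction energy that comes to -50.8 kcal/mol between the separate, relaxed molecules of the two sides, in electronic energy at PBE0-D3(BJ)/def2-TZVP//B3LYP-D3(BJ)/def2-SVP in the gas phase. The closing level of the sequence gives a reaction energy that comes to -50.5 kcal/mol between the separate, relaxed molecules of the two sides, in electronic energy at ωB97X-D/6-311+G(d,p)//B3LYP-D3(BJ)/def2-SVP in the gas phase.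

That leaves the distance of each barrier from the value of the optimisation. For this saddle point, going from B3LYP-D3(BJ)/def2-SVP to B3LYP/def2-SVP//B3LYP-D3(BJ)/def2-SVP, in electronic energy in the gas phase, raises the barrier, counted from the separated molecules, by 8.3 kcal/mol. Next in the sequence, going from B3LYP-D3(BJ)/def2-SVP to PBE0-D3(BJ)/def2-SVP//B3LYP-D3(BJ)/def2-SVP, in electronic energy in the gas phase, moves the barrier, counted from the separated molecules, by 0.5 kcal/mol: the two values count as about the same. With the change of basis set, going from B3LYP-D3(BJ)/def2-SVP to PBE0-D3(BJ)/def2-TZVP//B3LYP-D3(BJ)/def2-SVP, in electronic energy in the gas phase, raises the barrier, counted from the separated molecules, by 2.9 kcal/mol. And for the closing level, going from B3LYP-D3(BJ)/def2-SVP to ωB97X-D/6-311+G(d,p)//B3LYP-D3(BJ)/def2-SVP, in electronic energy in the gas phase, raises the barrier, counted from the separated molecules, by 6.0 kcal/mol.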